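Notes on this step: the forecaster could see the structures and which bonds change, and it could see no number from the calculation. The reaction as drawn is `C[C:1]1=[C:3](Cl)[CH2:5][O:8][C:6](=O)[CH2:2]1>>C[C:1]([C:3](Cl)=[CH2:5])=[CH2:2].O=[C:6]=[O:8]`. The step drawn here, read from left to right, is a retro-hetero-Diels-Alder loss of carbon dioxide from a 3,6-dihydro-2-pyranone to a diene.

Reading the left side: the ring has six members, namely C1, C3, C5, O8, C6 and C2. C1 carries the methyl group, C3 carries the chlorine, and C6 carries the carbonyl oxygen. C1-C3 is the ring double bond. Two bonds break, C2-C6 and C5-O8. On the right side C2-C1 and C3-C5 are double bonds, C1-C3 has dropped to a single bond, and O8-C6 has risen to a double bond in the carbon dioxide.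

The forecaster reasoned that six electrons would cycle through the ring and that no intermediate would be needed. The forecaster expected C5-O8 to polarize most readily, with electron density drawn toward O8. It reasoned that C5 would take on allylic, cation-like character, and, probably mistakenly, that the chlorine on C3 would support it through its lone pairs (C3 is the middle carbon of the allyl unit, so resonance cannot spread the charge onto the chlorine). It thought the methyl group on C1 would feed the developing diene from the other end. C5-O8 should then be the more advanced bond and the more stretched one, while C2-C6 should lag and stretch less. The forecaster pictured the ring flattening and the carbon dioxide unit straightening on the way, at a cost in energy. The forecaster argued that breaking two sigma bonds at once would be expensive, and that the gain of conjugation and the forming of two molecules would pay part of it back. The forecaster concluded that the transition state would be central, because both bonds would be partway broken.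

Start with the oxygen side of the ring. The computed path has C5-O8 measuring 1.42 Å at the reactant end of the path, then C5-O8 measuring 2.17 Å at the transition state. The forecast of 2.25 Å for C5-O8 is 0.08 Å longer than the calculated value and counts as a hit.

The other ring bond to open is the carbon-carbon one, and here the geometry has C2-C6 measuring 1.52 Å at the reactant end of the path, then C2-C6 measuring 1.76 Å at the transition state. The forecast of 2.10 Å for C2-C6 is 0.34 Å longer than the calculated value.

Now the energy. What follows is free energy (harmonic, 1 atm) at PBE0-D3(BJ)/def2-TZVP on geometries from B3LYP-D3(BJ)/def2-SVP in the gas phase wherever nothing else is named, with each barrier counted from the reactant at its lowest located minimum. The calculation arrives at a 42.0 kcal/mol barrier in free energy (harmonic, 1 atm) above the reactant at its lowest located minimum at PBE0-D3(BJ)/def2-TZVP//B3LYP-D3(BJ)/def2-SVP in the gas phase. The blind forecast of 38.0 kcal/mol for the barrier in free energy (harmonic, 1 atm) above the reactant at its lowest located minimum at PBE0-D3(BJ)/def2-TZVP//B3LYP-D3(BJ)/def2-SVP in the gas phase lies 4.0 kcal/mol under the calculated value. For the whole step there is a reaction energy in free energy (harmonic, 1 atm) between the separate, relaxed molecules of the two sides at PBE0-D3(BJ)/def2-TZVP//B3LYP-D3(BJ)/def2-SVP in the gas phase that comes to -7.6 kcal/mol.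

Next the bonding. Charges are IAO charges and bond orders are Wiberg bond orders in the IAO basis, at B3LYP-D3(BJ)/def2-SVP. The two ring bonds that break show C5-O8 with a bond order of 0.29 at the transition state and C2-C6 with a bond order of 0.62. Around the carbon chain of the diene there are C2-C1 with a bond order of 1.27, C1-C3 with a bond order of 1.33 and C3-C5 with a bond order of 1.49. The carbon dioxide unit has O8-C6 with a bond order of 1.51. Along the path the bonds change in one stage, with a synchronicity of 0.68 at the transition state. C5-O8 stands at 70% of its change in bond order at the transition state, and C2-C6 stands at 36% of its change in bond order. On average the two breaking bonds stand at 53% of their change in bond order. The blind forecast that the transition state would be central holds: the transition state is central.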